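`C=C[N:1]=[N+:6]=[N-:8].N#CC[CH:2]=[CH2:7]`

Let us start with what you can read straight off the drawing. On the left you have an azide chain of three nitrogens, N1, N6 and N8. N1 carries a vinyl group, N6 in the middle bears the formal plus charge, and N8 at the far end bears the formal minus charge. Its partner is an alkene with two reacting carbons: C7 is a plain methylene end, and C2 carries one hydrogen and a cyanomethyl group, so the cyano group sits one carbon away from C2. Here is the whole reaction as drawn: `C=C[N:1]=[N+:6]=[N-:8].N#CC[CH:2]=[CH2:7]>>C=C[N:1]1[N:6]=[N:8][C@H:2](CC#N)[CH2:7]1`.

Now follow the labels across the arrow. Two bonds form, N1-C7 and N8-C2. Note which end goes where: the nitrogen that carries the vinyl group meets the methylene end, and the terminal nitrogen N8 meets the carbon with the cyanomethyl group. N6 stays bonded to N1 and N8, and it gains no new partner. In the drawing, N1-N6 drops to a single bond, and C7-C2 drops to a single bond. Draw it out and you find a ring of five atoms in the product, with the vinyl group on one ring nitrogen and the cyanomethyl group on one ring carbon.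

As drawn, from left to right, this step is a 1,3-dipolar cycloaddition of an azide to an alkene.

You need two conventions before we walk the path. What follows is electronic energy at B3LYP-D3(BJ)/def2-SVP in the gas phase, with each barrier counted from the complex of the two partners, wherever nothing else is named. Bond orders are Wiberg bond orders in the IAO basis. The path runs in one stage.

Where does the transition state lie? The transition state comes at 46% of the stretch of the path in which the bonds change. Put your finger on N1-C7 and N8-C2 at that saddle point: once 46% of the stretch of the path in which the bonds change lies behind, the electronic energy at B3LYP-D3(BJ)/def2-SVP in the gas phase has come to 19.5 kcal/mol above the complex of the two partners; N1-C7 measures 2.13 Å (bond order 0.34), N8-C2 measures 2.15 Å (0.35).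

How high is that climb, then? The calculation gives a barrier of 19.5 kcal/mol above the complex of the two partners, in electronic energy at B3LYP-D3(BJ)/def2-SVP in the gas phase. Beside it stands a barrier of 23.9 kcal/mol above the complex of the two partners, in electronic energy at ωB97M-V/def2-TZVP//B3LYP-D3(BJ)/def2-SVP in the gas phase.

And how far have the two forming bonds come at the transition state? At the transition state the two forming bonds stand, on average, at 35% of their change in bond order; under 40% counts as early and over 60% as late, so it is early; the per cent of the stretch measures something else, the place on the way.

Now stay with the same two labels, N1-C7 and N8-C2, and move on along the path: once 73% of the stretch of the path in which the bonds change lies behind, the electronic energy at B3LYP-D3(BJ)/def2-SVP in the gas phase has come to 9.4 kcal/mol above the complex of the two partners; N1-C7 measures 1.86 Å (bond order 0.69), N8-C2 measures 1.83 Å (0.72).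

At 73% of that stretch the path is not yet at its end: the energy there lies 30.6 kcal/mol above the minimum at the product end of the path. For the step as a whole, the calculation gives a -21.2 kcal/mol reaction energy between the minima at the two ends of the path, in electronic energy at B3LYP-D3(BJ)/def2-SVP in the gas phase.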